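`[H]/[N:8]=[C:6](\C)[C:7](=[O:1])[NH:3]O`

Two bonds carry this rearrangement, and both involve one nitrogen: N3-N8 forms and N3-C7 breaks. Which other reactions change the same bonds, and what can they tell about a barrier that is still unknown? Before asking them, it is worth reading the drawings with care.

The reactant is `[H]/[N:8]=[C:6](\C)[C:7](=[O:1])[NH:3]O`. Here C7 bears O1 and is joined to N3, the nitrogen that carries a hydroxyl group. C7 is also joined to C6, and C6 is doubly bonded to N8, an imine nitrogen with one hydrogen. The product is `C[C:6]([NH:8][NH:3]O)=[C:7]=[O:1]`. N3 has left C7 and now sits on N8, so the nitrogen with its hydroxyl group has moved from one end of the chain C7, C6, N8 to the other. As drawn, C6-N8 drops to a single bond and C7-C6 rises to a double bond, which leaves a ketene unit at C7. The atoms N3, C7, C6 and N8 make up the ring of four at the saddle point, and O1 lies outside it.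

What has to be known before a set of reactions can serve as a yardstick? What joins them, and over how many the counting runs.

What makes these reactions one class: N3-N8 forms, N3-C7 breaks, and C7-C6 and C7-O1 and C6-N8 change their bond order; one reactant molecule; the RGD1 data set, computed anew at B3LYP-D3(BJ)/def2-SVP. Nothing else is shared by rule. The numbers of the class are counted over 43 of the reactions of this class from the RGD1 data set that we have computed anew, each with a path of our own that joins its two ends.

An energy means nothing until its convention is fixed: barriers are counted from the minimum at the reactant end of the path; unless something else is named they are given in electronic energy, in the gas phase, at ωB97M-V/def2-TZVP//B3LYP-D3(BJ)/def2-SVP.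

How high do such barriers lie? The anchor is a median barrier of the class of 86.4 kcal/mol in electronic energy above the minimum at the reactant end of the path. How wide is the spread toward the top? The calculations give a 90th-percentile barrier of the class of 97.6 kcal/mol.

What does this yield for the case at hand, when its own result is kept out of the count? As it turned out, the class card's estimate of 86.3 kcal/mol for the barrier in electronic energy above the minimum at the reactant end of the path at ωB97M-V/def2-TZVP//B3LYP-D3(BJ)/def2-SVP in the gas phase, made without this reaction, came out 1.8 kcal/mol too low. How far can a yardstick of this sort be trusted in general? The test gives a mean absolute error of 9.7 kcal/mol for the card's own estimate of the barrier in electronic energy (the median of the other members), each member left out in turn, and for 28% of the members the left-out estimate lies within two kcal/mol of the calculated barrier.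

Now the case itself. The computed path has a barrier of 88.1 kcal/mol in electronic energy above the minimum at the reactant end of the path at ωB97M-V/def2-TZVP//B3LYP-D3(BJ)/def2-SVP in the gas phase. And where does the product end lie? The two minima are separated by a reaction energy of 52.8 kcal/mol in electronic energy between the minima at the two ends of the path at ωB97M-V/def2-TZVP//B3LYP-D3(BJ)/def2-SVP in the gas phase.

The lengths remain. What do the saddle points of the set offer for the two bonds? For the breaking bond there is a median N3-C7 length of 1.57 Å at the transition states of the class, with a 90th-percentile N3-C7 length of 1.95 Å; for the forming bond there is a 90th-percentile N3-N8 length of 1.94 Å. What does that predict here? For the new bond, the class card's estimate of 1.81 Å for N3-N8 at the transition state, made without this reaction, came out 0.03 Å too long. For the old one, the class card's estimate of 1.57 Å for N3-C7 at the transition state, made without this reaction, came out 0.01 Å too short. The optimised saddle point of this reaction shows N3-N8 at 1.78 Å and N3-C7 at 1.58 Å at the transition state.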